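On the board we have the acetyl member, `CC(=O)[CH:1]=[N+:3]=[N-:6].C[C:2]#[C:4]c1cccnc1>>CC(=O)[C@@H:1]1[N:3]=[N:6][C:2](C)=[C:4]1c1cccnc1`. On the alkyne, C2 carries a methyl group and C4 carries the pyridyl ring. On the other partner, `CC(=O)[CH:1]=[N+:3]=[N-:6]`, the end carbon C1 carries a hydrogen and an acetyl group. Beside it we write the hydrogen member, `[CH2:1]=[N+:3]=[N-:6].C[C:2]#[C:4]c1cccnc1>>C[C:2]1=[C:4](c2cccnc2)[CH2:1][N:3]=[N:6]1`, where C1 carries two hydrogens. That is the one change, and it sits directly on an atom that gains a bond: C1-C4 forms and N6-C2 forms, so a ring of five atoms closes. Both products carry a double bond between N3 and N6 and another between C2 and C4.

What should an acetyl group do there? The forecaster reasoned that an acetyl group on C1 would do mostly harm. It expected the group to draw electron density from C1 and to widen the orbital gap to the alkyne. Conjugation into the carbonyl should stabilise the starting dipole and should be partly given up at the transition state. The group's presence at C1 should carry some cost of its own as C4 approaches. The forecaster concluded that all three would act together and that the hydrogen member would have the lower barrier. It judged how wide the gap would be as well.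

The setting, unless another is named: electronic energy, ωB97M-V/def2-TZVP//B3LYP-D3(BJ)/def2-SVP, the gas phase, with a barrier measured from the separated molecules. On the direction: the blind forecast that the hydrogen member would have the lower barrier holds: the barrier in electronic energy above the separated molecules at ωB97M-V/def2-TZVP//B3LYP-D3(BJ)/def2-SVP in the gas phase for the acetyl member, 20.7 kcal/mol, is higher than that for the hydrogen member, 18.9 kcal/mol. The blind forecast of 3.0 kcal/mol for the gap by which the hydrogen member would lie below the other, both barriers taken in electronic energy above the separated molecules at ωB97M-V/def2-TZVP//B3LYP-D3(BJ)/def2-SVP in the gas phase, came out 1.2 kcal/mol too large, which counts as a hit. In the calculation, the barrier in electronic energy above the separated molecules at ωB97M-V/def2-TZVP//B3LYP-D3(BJ)/def2-SVP in the gas phase of the acetyl member lies 1.8 kcal/mol above that of the hydrogen member.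

Now we take the two transition states, and we follow the bonds with one yardstick: bond orders are Wiberg bond orders in the IAO basis, at B3LYP-D3(BJ)/def2-SVP. The acetyl group stands s-trans at its transition state. It sits on C1, and the bond we ask about next is C1-C4. Here the calculation finds that the two members are about the same in the mean share of their change in bond order that the two forming bonds have made and the share of its change in bond order that C1-C4 has made, all at the transition state. Across the ring we come to N6-C2, the other new bond. The share of its change in bond order that N6-C2 has made at the transition state of the hydrogen member, 23%, is smaller than that at the transition state of the acetyl member, 30%. Within the acetyl member, N6-C2 and C1-C4 are about equally far along at the transition state of the acetyl member.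

How evenly do the two forming bonds change? In the optimised structures, the synchronicity at the transition state of the hydrogen member, 0.89, is smaller than that at the transition state of the acetyl member, 0.96. And where on the path do these structures stand? The transition state is early in both members.

Then we go to the finished rings. For these, the reaction energy in electronic energy between the separate, relaxed molecules of the two sides at ωB97M-V/def2-TZVP//B3LYP-D3(BJ)/def2-SVP in the gas phase for the acetyl member, -48.5 kcal/mol, is higher than that for the hydrogen member, -55.2 kcal/mol. One comparison remains for the barriers, and we write it at the bottom of the board: the barrier in electronic energy above the separated molecules at B3LYP-D3(BJ)/def2-SVP in the gas phase for the hydrogen member, 16.0 kcal/mol, and that for the acetyl member, 16.7 kcal/mol, are about the same.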